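Look at the left side of `CCC[CH-:4][N+:8](C)(C)[CH2:2][CH3:6]>>CCC[CH2:4][N:8](C)C.[CH2:2]=[CH2:6]`, and you find N8 carrying two methyl groups, an ethyl group and C4. As drawn, from left to right, this step is an alpha',beta elimination of a free ammonium ylide over five centres, the ylide carbon taking the beta hydrogen, giving an alkene and a tertiary amine. Which atoms take part here? N8 bears the formal plus charge, and C4, right next to it, bears the formal minus charge, one hydrogen and a propyl chain. The ethyl group is C2, bonded to N8, and C6, a methyl carbon that holds H6. What changes? H6 leaves C6 and passes to C4: the H6-C4 bond forms and the H6-C6 bond breaks. The C2-N8 bond breaks as well. C6-C2 rises to a double bond. On the right stand the alkene `[CH2:2]=[CH2:6]` and `CCC[CH2:4][N:8](C)C`, in which N8 is neutral and C4 holds two hydrogens, the former H6 among them. Barriers are told in electronic energy, at B3LYP-D3(BJ)/def2-SVP; the geometries are those optimised in the gas phase, and a solvent model enters by single-point energies on them; barriers are heights above the reactant at its lowest located minimum. For this step the calculation gives a barrier of 5.5 kcal/mol in the gas phase and of 8.8 kcal/mol in a conductor-like polarizable continuum model of toluene, and the shift is +3.3 kcal/mol. Taking the 35 counted steps of the class together, this change of medium moves the barrier by +3.4 kcal/mol in the median; +2.4 kcal/mol to +4.3 kcal/mol covers eight of ten steps; this step is one of the counted; it lies within that span. When a further step of the class is taken up, the barrier in the conductor-like model of toluene is estimated as the one in the gas phase plus 3.4 kcal/mol; the margin that goes with the estimate is 1.0 kcal/mol, the span's greatest distance from the median; the margin takes up the spread of the shift: how near a continuum model comes to a real solvent is another matter. On the present step 5.5 kcal/mol plus 3.4 kcal/mol comes out at 8.9 kcal/mol; the calculation in the conductor-like model of toluene gives 8.8 kcal/mol, and that leaves 0.1 kcal/mol, inside the margin; had nothing been added, 3.3 kcal/mol would lie between the two. On the same geometries the more reliable ωB97M-V/def2-TZVP gives this step a gas-phase barrier of 14.3 kcal/mol.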